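`C/[CH:2]=[N:4]\[C:1](N)(O)[NH:9]C`

C1 carries an amino group, a hydroxyl group and a methylamino group whose nitrogen is N9, and its fourth bond goes to N4. N4 is joined by a double bond to C2, and C2 bears a methyl group and one hydrogen. The reaction as drawn is `C/[CH:2]=[N:4]\[C:1](N)(O)[NH:9]C>>C[CH:2](/[N:4]=[C:1](\N)O)[NH:9]C`. N9 moves from C1 to C2 across the nitrogen between them: N9-C2 forms, C1-N9 breaks, C2-N4 drops to a single bond and C1-N4 rises to a double bond. At the transition state the reacting atoms C1, N4, C2 and N9 form a ring of four atoms.

The forecaster reasoned that the amino and hydroxyl groups on C1 would push electron density into the forming C1-N4 double bond. It expected C1-N9 to stretch first and N9-C2 to close later. The forecaster judged that the transition state would sit in the middle of the path. Bond breaking and bond making should be well separated, and that separation should give a path in two stages over a single saddle. The forecaster argued that the push from C1 would keep the barrier below that of a bare amine shift, but that the ring of four atoms would still be costly.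

Now to the calculation. Energies are given in electronic energy at B3LYP-D3(BJ)/def2-SVP in the gas phase, unless something else is named, and a barrier is counted from the minimum at the reactant end of the path. By bond order is meant the Wiberg bond order in the IAO basis. The bonds to watch are N9-C2 and C1-N9: at 4% of the stretch of the path in which the bonds change the electronic energy at B3LYP-D3(BJ)/def2-SVP in the gas phase is 24.7 kcal/mol above the minimum at the reactant end of the path, with N9-C2 at 2.31 Å (bond order 0.07), C1-N9 at 1.50 Å (0.93).

How high is the saddle point? The climb comes out as a 45.6 kcal/mol barrier in electronic energy above the minimum at the reactant end of the path at B3LYP-D3(BJ)/def2-SVP in the gas phase. Beside it stands a 45.6 kcal/mol barrier in electronic energy above the minimum at the reactant end of the path at ωB97M-V/def2-TZVP//B3LYP-D3(BJ)/def2-SVP in the gas phase. The blind forecast of 34.0 kcal/mol for the barrier in electronic energy above the minimum at the reactant end of the path at B3LYP-D3(BJ)/def2-SVP in the gas phase lies 11.6 kcal/mol under the calculated value.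

Where does the transition state lie? The transition state lies at 37% of the stretch of the path in which the bonds change. The blind forecast that the transition state would be central does not hold: judged by how far the bond changes have come, the transition state is early.

Do the bonds change together or one after the other? N9-C2 is half changed at 35% of the stretch of the path in which the bonds change, while C1-N9 is half changed at 71% of that stretch. N9-C2 is further along than C1-N9 at the transition state. As for the sequence, the blind forecast that C1-N9 would change before N9-C2 along the path does not hold: along the path C1-N9 lags behind N9-C2.

And the shape of the path? The forecast that the path would run in two stages holds: the path runs in two stages through a single transition state, with no minimum between them.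

How do N9-C2 and C1-N9 stand on the far side of the saddle? At 98% of the stretch of the path in which the bonds change the electronic energy at B3LYP-D3(BJ)/def2-SVP in the gas phase is 24.8 kcal/mol above the minimum at the reactant end of the path, with N9-C2 at 1.49 Å (bond order 0.96), C1-N9 at 2.17 Å (0.10). The point at 98% of that stretch is not the path's end: its energy stands 43.9 kcal/mol above the minimum at the product end of the path. The step as a whole has a -19.1 kcal/mol reaction energy in electronic energy between the minima at the two ends of the path at B3LYP-D3(BJ)/def2-SVP in the gas phase.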